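The forecaster had the drawn structures, the list of bonds that change, and nothing from the calculation itself: no geometry, no energy, no bond order. The reactant is `C#[C:7][CH:6](C)[O:5][C:4](=O)O`, a carbonic acid half-ester of a secondary alcohol whose carbinol carbon C6 carries a methyl group, a hydrogen and an ethynyl group. The products are `CC=O` and `C#CC(=O)O`. With labels the step reads `C#[C:7][CH:6](C)[O:5][C:4](=O)O>>C[CH:6]=[O:5].C#[C:7][C:4](=O)O`. Comparing the two sides, C4-C7 forms, C6-C7 breaks and C4-O5 breaks. The carbon-oxygen single bond C6-O5 rises to a double bond in the aldehyde. The four reacting atoms C4, O5, C6 and C7 make up a ring of four atoms at the transition state.

From this the forecaster reasoned toward a barrier. It reasoned that a four-centre exchange of two single bonds should suffer from poor orbital overlap. It also argued that the bond from C6 to the alkyne carbon should be costly to break, because the forecaster thought such a bond strong. Some relief was expected as well. The forecaster thought that the carboxyl carbon C4 could take up the incoming alkynyl group. It reasoned that the alkynyl group would carry negative charge well, and that C6 could bear positive charge with help from O5 and the methyl group. On balance a very demanding step was expected.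

For the geometry, the forecaster reasoned that C6-C7 should be strongly stretched, since the alkynyl group would have to leave C6 in order to reach C4. It thought that C4-O5 would be stretched noticeably too, but to a smaller degree than C6-C7. With both breaking bonds expected to be substantially cleaved, and with products it judged to lie above the reactant, the forecaster concluded that the transition state would be late.

The saddle point and the energies are the RGD1 data set's: electronic energies at B3LYP-D3/TZVP in the gas phase, each side as the set optimised it, each molecule on its own. The set assigned the saddle point to this reaction with a trained classifier and reports no path followed from it at a DFT level. Bond orders (Wiberg, IAO basis) and IAO charges are ours, at B3LYP-D3(BJ)/def2-SVP on the set's geometries.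

Geometry comes first. For the bond from the carbinol carbon to the alkyne, the optimised saddle point has C6-C7 at 1.72 Å at the transition state. On that distance, the forecast of 2.15 Å for C6-C7 is 0.43 Å longer than the calculated value. The carbonate carbon-oxygen bond is the other one to go, and the same structure shows C4-O5 at 1.95 Å. The forecast of 1.75 Å for C4-O5 is 0.20 Å shorter than the calculated value. The guess that C4-O5 would be stretched less than C6-C7 does not hold. The new carbon-carbon contact appears as C4-C7 at 1.79 Å, and C4-C7 at the transition state, 1.79 Å, is longer than C6-C7, 1.72 Å.

The bond orders give a second view of the same picture. Setting the two breaking bonds side by side, the bond order of C6-C7 at the transition state, 0.64, is larger than that of C4-O5, 0.34. The forming bond carries a bond order of 0.51 for C4-C7 at the transition state, and the future carbonyl of the aldehyde has a bond order of 1.22 for C6-O5. Expressed as shares of each bond's change between reactant and product, C6-C7 stands at 38% of its change in bond order, and C4-O5 stands at 67% of its change in bond order. At the transition state, C6-C7 is less advanced than C4-O5. For the new bond, C4-C7 stands at 50% of its change in bond order at the transition state. Over all of them, on average the three forming and breaking bonds stand at 52% of their change in bond order, which goes with a synchronicity of 0.85 at the transition state. As to where the saddle point sits between the two sides, the blind forecast that the transition state would be late does not hold: this is a central transition state.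

Now the energies. Splitting the half-ester into aldehyde and alkynoic acid comes with a 17.9 kcal/mol reaction energy. For the back reaction the calculation has a reverse barrier above the separate products that comes to 63.3 kcal/mol. In the forward direction the four-membered saddle point stands for a barrier of 81.2 kcal/mol above the reactant. Regarding this height, the blind forecast of 80.0 kcal/mol for the barrier lies 1.2 kcal/mol under the calculated value and counts as a hit.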